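Question: how high is the barrier of the cycloaddition `C/[N+:3]([CH2-:5])=[CH:4]/C#N.CS[C:9]#[C:6]C>>CS[C:9]1=[C:6](C)[CH2:5][N:3](C)[C@H:4]1C#N`, and what does that number depend on?

Read the structures as drawn. In `C/[N+:3]([CH2-:5])=[CH:4]/C#N` the positive nitrogen N3 carries a methyl group and stands between the unsubstituted methylene end C5, which bears the formal negative charge, and C4, which bears a cyano group. In `CS[C:9]#[C:6]C` the triple bond joins C9, which carries the methylthio group, to C6, which carries a methyl group. C4-C9 forms and C5-C6 forms. The product `CSC1=C(C)CN(C)[C@H]1C#N` is a five-membered ring.

The forecaster reasoned that such an ylide should react readily with many partners. It thought that neither group on the alkyne would help as an acceptor, and that the cyano group would pull the donor orbital of the ylide down. It also expected an alkyne to pay for bending on the way to the saddle point, so the climb should be clearly above nothing. For the reaction energy the forecaster argued that two pi bonds would be traded for two carbon-carbon single bonds, so the value should be strongly negative.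

A convention comes before any energy: what follows is electronic energy at ωB97M-V/def2-TZVP on geometries from B3LYP-D3(BJ)/def2-SVP in the gas phase wherever nothing else is named, with each barrier counted from the separated molecules. By that convention the saddle point stands at a 3.2 kcal/mol barrier in electronic energy above the separated molecules at ωB97M-V/def2-TZVP//B3LYP-D3(BJ)/def2-SVP in the gas phase. The blind forecast of 14.0 kcal/mol for the barrier in electronic energy above the separated molecules at ωB97M-V/def2-TZVP//B3LYP-D3(BJ)/def2-SVP in the gas phase came out 10.8 kcal/mol too high. The ring closure itself comes with a reaction energy of -76.5 kcal/mol in electronic energy between the separate, relaxed molecules of the two sides at ωB97M-V/def2-TZVP//B3LYP-D3(BJ)/def2-SVP in the gas phase. On this second quantity, the blind forecast of -58.0 kcal/mol for the reaction energy in electronic energy between the separate, relaxed molecules of the two sides at ωB97M-V/def2-TZVP//B3LYP-D3(BJ)/def2-SVP in the gas phase came out 18.5 kcal/mol too high.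

Now the kind of energy, one after another. Going from electronic energy to electronic energy with zero-point energy at B3LYP-D3(BJ)/def2-SVP in the gas phase raises the barrier, counted from the separated molecules, by 1.4 kcal/mol. As for thermal terms, going from electronic energy to enthalpy at B3LYP-D3(BJ)/def2-SVP in the gas phase moves the barrier, counted from the separated molecules, by 0.7 kcal/mol, which counts as about the same. With the entropy term included, the calculation has an 18.8 kcal/mol barrier in free energy (harmonic, 1 atm) above the separated molecules at ωB97M-V/def2-TZVP//B3LYP-D3(BJ)/def2-SVP in the gas phase. In the treatment after Grimme, the entropy of each vibration is placed between that of a harmonic oscillator and that of a free rotor, closer to the rotor the softer the vibration, while zero-point energy and enthalpy stay harmonic. This treatment yields an 18.5 kcal/mol barrier in free energy (low modes after Grimme, 1 atm) above the separated molecules at ωB97M-V/def2-TZVP//B3LYP-D3(BJ)/def2-SVP in the gas phase. Changing the standard state leads to a 16.6 kcal/mol barrier in free energy (low modes after Grimme, 1 M) above the separated molecules at ωB97M-V/def2-TZVP//B3LYP-D3(BJ)/def2-SVP in the gas phase.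

Finally the starting point of the count. The two partners form a complex, and from it the same saddle point is a 9.8 kcal/mol barrier in electronic energy above the complex of the two partners at ωB97M-V/def2-TZVP//B3LYP-D3(BJ)/def2-SVP in the gas phase.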